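`COc1cc[n:6]cc1.[CH2:9]1[O:1][O:4]1`

A methoxy group sits on the ring carbon para to N6, and N6 itself carries no substituent; its partner is a three-membered ring in which O1 and O4 are bonded to each other and each to the methylene carbon C9: `COc1cc[n:6]cc1.[CH2:9]1[O:1][O:4]1>>COc1cc[n+:6]([O-:1])cc1.[CH2:9]=[O:4]`. The step drawn here, read from left to right, is an oxidation of a pyridine at nitrogen to its N-oxide by a dioxirane. Read off the drawing, one bond forms, N6-O1, and two break, O1-O4 and O1-C9, while O4 stays on C9 as the oxygen of formaldehyde.

From the structures one would expect the nitrogen lone pair to attack O1 along the axis of the O1-O4 bond. The forecaster reasoned that the barrier should be low, since the oxygen-oxygen bond should be weak and the methoxy group should raise the nucleophilicity of N6. It reasoned that N6-O1 would change before O1-C9, since the carbonyl should form only after O1 had been pulled away. It pictured a path in two stages through a single transition state: the oxygen transfer with O1-O4 cleavage, then the release of formaldehyde on the way down. The forecaster argued that the need to stretch O1-O4 would put the transition state near the middle, so it judged the transition state central.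

Each claim goes to the calculation, where unless something else is named, barriers are counted from the complex of the two partners and given in electronic energy, in the gas phase, at B3LYP-D3(BJ)/def2-SVP. Throughout, the bond orders are of Wiberg's kind, in the IAO basis and the charges are IAO charges.

Where do N6, O1 and O4 stand near the start of the stretch? 3% of the way along the stretch of the path in which the bonds change, the electronic energy at B3LYP-D3(BJ)/def2-SVP in the gas phase lies 8.0 kcal/mol above the complex of the two partners; N6-O1 measures 2.21 Å (bond order 0.10), O1-O4 measures 1.56 Å (0.87), O1-C9 measures 1.37 Å (0.97).

Where, then, does the transition state lie? The transition state is reached at 40% of the stretch of the path in which the bonds change. The blind forecast that the transition state would be central does not hold: at the transition state the three forming and breaking bonds stand, on average, at 36% of their change in bond order; under 40% counts as early and over 60% as late, so it is early; the per cent of the stretch measures something else, the place on the way.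

Is O1-C9 really the bond left standing there? N6-O1 is further along than O1-C9 at the transition state, and O1-O4 is further along than O1-C9 at the transition state.

How high is that saddle point? The calculation gives a 24.2 kcal/mol barrier in electronic energy above the complex of the two partners at ωB97M-V/def2-TZVP//B3LYP-D3(BJ)/def2-SVP in the gas phase. The path's own level gives a 15.6 kcal/mol barrier in electronic energy above the complex of the two partners at B3LYP-D3(BJ)/def2-SVP in the gas phase. The blind forecast of 11.0 kcal/mol for the barrier in electronic energy above the complex of the two partners at B3LYP-D3(BJ)/def2-SVP in the gas phase was 4.6 kcal/mol too low.

Do O1-O4 and O1-C9 move in step, or does one go ahead of the other? Along the path O1-O4 changes before O1-C9. By what mark on the stretch? O1-O4 has made half of its change by 37% of the stretch of the path in which the bonds change, and O1-C9 has made half of its change by 63% of that stretch. And N6-O1? N6-O1 has made half of its change by 46% of that stretch. The blind forecast that N6-O1 would change before O1-C9 along the path has the numbers leaning for it: they put N6-O1 ahead, though not by enough on every measure for a firm call. The forecast that the path would run in two stages does not hold: along the path the bonds change in one stage.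

What is left of O1-O4 once the saddle is passed? 49% of the way along the stretch of the path in which the bonds change, the electronic energy at B3LYP-D3(BJ)/def2-SVP in the gas phase lies 13.9 kcal/mol above the complex of the two partners; N6-O1 measures 1.66 Å (bond order 0.68), O1-O4 measures 2.04 Å (0.31), O1-C9 measures 1.51 Å (0.73). From the point at 49% of that stretch the energy has 44.0 kcal/mol yet to fall to the minimum at the product end of the path. The calculation puts the whole step at a reaction energy of -30.1 kcal/mol in electronic energy between the minima at the two ends of the path at B3LYP-D3(BJ)/def2-SVP in the gas phase.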